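Groups at the reacting atoms, straight off the drawing: `C[N+:4](=[CH2:1])[N-:7]C(=O)C(F)(F)F.OC[C:9]#[CH:6]>>C[N:4]1[CH2:1][C:9](CO)=[CH:6][N:7]1C(=O)C(F)(F)F`. As drawn, from left to right, this step is a 1,3-dipolar cycloaddition of an azomethine imine to an alkyne. In the left molecule, C1 is a methylene end, double-bonded to N4. N4 carries the positive charge and a methyl group, and a single bond joins it to N7. N7 carries the negative charge and a trifluoroacetyl group, attached through the carbonyl carbon. The other molecule is propargyl alcohol, a terminal alkyne: C6 is the end carbon and bears one hydrogen, while C9 bears a hydroxymethyl group. Two bonds form, C1-C9 and N7-C6. C1-N4 drops to a single bond, and the C9-C6 triple bond becomes a double bond. New in the product is a neutral five-membered ring with a nitrogen-nitrogen bond: C1 is now a ring methylene between N4 and C9, and C6 now links its hydrogen-bearing ring alkene carbon to N7. Geometries from B3LYP-D3(BJ)/def2-SVP; on them electronic energies in the gas phase, barriers from the separated molecules. At B3LYP-D3(BJ)/def2-SVP this step's barrier is 4.5 kcal/mol, at ωB97M-V/def2-TZVP 11.0 kcal/mol: a move by +6.5 kcal/mol. In its class the 392 steps computed alike have a median move of +5.2 kcal/mol; between +4.0 kcal/mol and +6.7 kcal/mol fall eight of ten moves: this step lies inside that span. The class's median added to the barrier at B3LYP-D3(BJ)/def2-SVP estimates the barrier at ωB97M-V/def2-TZVP for a next step computed alike, 1.5 kcal/mol being the allowance: for eight of ten or more of the counted steps the allowance was enough. Left as they are, this step's two barriers are 6.5 kcal/mol apart; the class's median added gives a sum of 9.7 kcal/mol, 1.3 kcal/mol away: within the allowance. This step belongs to the 392 steps counted.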